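In the reaction as drawn, `CC(C)(C)[N+:1](=[CH2:6])[O-:3].C1CC1[C:2]#[CH:8]>>CC(C)(C)[N:1]1[CH2:6][CH:8]=[C:2](C2CC2)[O:3]1`, a tert-butyl group sits on the nitrogen N1 of the nitrone and a cyclopropyl group on the alkyne carbon C2. The step drawn here, read from left to right, is a 1,3-dipolar cycloaddition of a nitrone to an alkyne. The nitrone is a three-atom chain: N1 bears the formal positive charge and is doubly bonded to the methylene carbon C6, and it is singly bonded to O3, which bears the formal negative charge. The alkyne is terminal: C8 carries one hydrogen, and the triple bond C8-C2 joins it to the carbon that holds the three-membered ring. Two bonds form, C6-C8 and O3-C2. The methylene end of the nitrone is thereby joined to the hydrogen-bearing alkyne carbon, and the oxygen to the carbon with the cyclopropyl group. C6-N1 drops to a single bond, and C8-C2 drops to a double bond. The product is uncharged, and its five-membered ring runs through N1, C6, C8, C2 and O3. Nothing was optimised in a solvent model: the gas-phase geometries are kept, and the energy in such a model is computed on them as they are; as its zero a barrier has the separated molecules; the barriers told here are electronic energies, all at B3LYP-D3(BJ)/def2-SVP. From the gas phase to a conductor-like polarizable continuum model of toluene this step's barrier goes from 7.9 kcal/mol to 9.9 kcal/mol: a change of +2.0 kcal/mol. Across the 474 steps counted in this class, a median shift of +2.1 kcal/mol is found, and a span of +1.3 kcal/mol to +2.7 kcal/mol for eight of ten; this step belongs to those counted and lies within that span. If a further step of this class is in question, its barrier in the gas phase plus 2.1 kcal/mol stands for the one in the conductor-like model of toluene; the margin that goes with the estimate is 0.8 kcal/mol, the span's greatest distance from the median; that margin is on the change of medium alone. For the step at hand, 7.9 kcal/mol plus 2.1 kcal/mol gives 10.0 kcal/mol; computed in the conductor-like model of toluene, the barrier is 9.9 kcal/mol, so that 0.1 kcal/mol lies between the two, inside the margin; had nothing been added, 2.0 kcal/mol would lie between the two.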